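`CC(=O)[N-:5]/[N+:9](C)=[N:1]/C.CS[C:7]#[C:6]C`

Five atoms make up the ring in which the bonds change: N5, N9 and N1 of the azimine, C6 and C7 of the alkyne. The azimine is `C/N=[N+](\C)[N-]C(C)=O`, the alkyne is `CC#CSC`, and the step as drawn, with labels on the reacting atoms, is `CC(=O)[N-:5]/[N+:9](C)=[N:1]/C.CS[C:7]#[C:6]C>>CS[C:7]1=[C:6](C)[N:5](C(C)=O)[N:9](C)[N:1]1C`. The step drawn here, read from left to right, is a 1,3-dipolar cycloaddition of an azimine to an alkyne.

Read along the nitrogen chain of the azimine, N5 carries the acetyl group and a formal negative charge, N9 carries a methyl group and a formal positive charge, and N1 carries a methyl group and is drawn double to N9. N9 stands between N1 and N5 and stays bonded to both. In the alkyne, C7 and C6 are joined by a triple bond; C7 bears the methylthio group and C6 a methyl group. Two bonds form: N1-C7 and N5-C6. The two ends of the nitrogen chain attach to the two alkyne carbons, so a ring closes, and the product is `CS[C:7]1=[C:6](C)[N:5](C(C)=O)[N:9](C)[N:1]1C`. In that drawing N1-N9 drops to a single bond, C7 and C6 are joined by a double bond, and the formal charges on N5 and N9 are gone. The methylthio group stays on C7 and the acetyl group on N5.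

What the drawing leaves open is the height of the barrier and the place of the transition state on the path. For the numbers that come, what follows is electronic energy at B3LYP-D3(BJ)/def2-SVP in the gas phase wherever nothing else is named, with each barrier counted from the complex of the two partners. By bond order is meant the Wiberg bond order in the IAO basis, by charge the IAO charge.

The atoms to look at are N1 and C7, and N5 and C6, the pairs that end up bonded. 1% into the stretch of the path in which the bonds change, the electronic energy at B3LYP-D3(BJ)/def2-SVP in the gas phase stands at 8.6 kcal/mol above the complex of the two partners; N1-C7 is 2.62 Å long (bond order 0.06), N5-C6 is 2.64 Å long (0.05).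

How high is the barrier on this path? The calculation gives a 15.5 kcal/mol barrier in electronic energy above the complex of the two partners at B3LYP-D3(BJ)/def2-SVP in the gas phase. Beside it stands an 18.0 kcal/mol barrier in electronic energy above the complex of the two partners at ωB97M-V/def2-TZVP//B3LYP-D3(BJ)/def2-SVP in the gas phase. The path runs in one stage.

Where does the transition state lie? The transition state comes at 39% of the stretch of the path in which the bonds change. Judged by how far the bond changes have come, the transition state is early.

For N1 with C7 and N5 with C6, 39% into the stretch of the path in which the bonds change, the electronic energy at B3LYP-D3(BJ)/def2-SVP in the gas phase stands at 15.5 kcal/mol above the complex of the two partners; N1-C7 is 2.21 Å long (bond order 0.30), N5-C6 is 2.18 Å long (0.29). The point at 39% of that stretch is not the path's end: its energy stands 64.5 kcal/mol above the minimum at the product end of the path. The step shows a -49.0 kcal/mol reaction energy in electronic energy between the minima at the two ends of the path at B3LYP-D3(BJ)/def2-SVP in the gas phase.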